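The forecaster saw the drawn structures, the bonds that change, the level, the medium and the question, and it saw no number of the calculation. The reactant `C[C@H:9]1[CH:7]=[C:3](C=O)[CH2:5][C:6](=O)[O:1]1` is a six-membered lactone with the ring atoms O1, C6, C5, C3, C7 and C9. C6 is the carbonyl carbon of the lactone and is joined to O1 and to the methylene carbon C5. C3 carries the aldehyde group and shares the ring double bond with C7. C9 carries the methyl group and is bonded to O1. As drawn, from left to right, this step is a retro-hetero-Diels-Alder loss of carbon dioxide from a 3,6-dihydro-2-pyranone to a diene. The bonds C5-C6 and C9-O1 break. C3-C7 drops to a single bond, C5-C3 and C7-C9 rise to double bonds, and O1-C6 rises to a double bond. C6 leaves with both its oxygens as `O=C=O`. The four carbons C9, C7, C3 and C5 remain in the diene `C=C(C=O)/C=C/C`, which still carries the methyl and aldehyde groups.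

The forecaster pictured a pericyclic transition state, with electrons moving round the ring and both ring bonds breaking at once. It expected the ring double bond to shift toward the two double bonds of a conjugated diene. It reasoned that breaking C9-O1 puts partial positive character on C9, and that the methyl group stabilises this character. The ester oxygen should accept the electron density as it becomes an oxygen of carbon dioxide. C9-O1 should therefore be the more advanced of the two bonds at the transition state. The forecaster argued that the aldehyde group on C3 helps to delocalise charge developing at C5 in the product diene (a mistake, since the diene is neutral and an allylic charge at C5 would spread to C7, not into the aldehyde), but that it assists the heterolysis of C5-C6 less effectively. C5-C6 should therefore lag and stand longer than the carbon-oxygen bond at the transition state. The forecaster thought that the extrusion of carbon dioxide from this lactone is electronically uphill and demands the stretching of two bonds. Conjugation in the product diene should lower the barrier relative to a bare lactone of this type. The forecaster concluded that the stretched bonds mark a geometry between the two ends of the path, and that the transition state would be central.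

The optimised saddle point takes up the questions of geometry. It has a single imaginary frequency of 466i cm-1. C5-C6 makes up 63% of the stretching of the two breaking bonds in the imaginary mode, and C9-O1 makes up 37% of the stretching of the two breaking bonds in the imaginary mode. The carbon-carbon bond comes next, with C5-C6 at 1.52 Å at the reactant end of the path and C5-C6 at 1.75 Å at the transition state. The forecast of 2.30 Å for C5-C6 was 0.55 Å too long. The carbon-oxygen bond has C9-O1 at 1.44 Å at the reactant end of the path and C9-O1 at 2.20 Å at the transition state. The forecast of 2.08 Å for C9-O1 was 0.12 Å too short, which counts as a hit.

How much bonding remains at the saddle point is a question of bond order: by bond order is meant the Wiberg bond order in the IAO basis, by charge the IAO charge, at B3LYP-D3(BJ)/def2-SVP. The two breaking bonds have a C5-C6 bond order of 0.64 at the transition state and a C9-O1 bond order of 0.26. The carbon chain of the diene shows a C5-C3 bond order of 1.24, a C7-C9 bond order of 1.42 and a C3-C7 bond order of 1.41. The departing carbon dioxide unit has an O1-C6 bond order of 1.50. C5-C6 has made 34% of its change in bond order, and C9-O1 has made 71% of its change in bond order. On average the two breaking bonds stand at 53% of their change in bond order. The blind forecast that the transition state would be central holds: the transition state is central. The path runs in one stage.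

The energetics of the step come next, and their convention needs stating: energies are given in electronic energy at ωB97M-V/def2-TZVP//B3LYP-D3(BJ)/def2-SVP in the gas phase, unless something else is named, and a barrier is counted from the minimum at the reactant end of the path. For the whole step the calculation has a reaction energy in electronic energy between the minima at the two ends of the path at ωB97M-V/def2-TZVP//B3LYP-D3(BJ)/def2-SVP in the gas phase that comes to -0.7 kcal/mol. The continuum media make up the next question. Going from the gas phase to a conductor-like polarizable continuum model of acetonitrile at B3LYP-D3(BJ)/def2-SVP, in electronic energy, moves the barrier, counted from the reactant at its lowest located minimum, by 0.8 kcal/mol, which counts as about the same. Going from the gas phase to a conductor-like polarizable continuum model of toluene at B3LYP-D3(BJ)/def2-SVP, in electronic energy, moves the barrier, counted from the reactant at its lowest located minimum, by 0.4 kcal/mol, which counts as about the same. The height of the climb is the last question. On the geometries optimised at B3LYP-D3(BJ)/def2-SVP, the saddle point's and those of the minima on both sides, the barrier in electronic energy above the minimum at the reactant end of the path in the gas phase comes to 36.0 kcal/mol at B3LYP-D3(BJ)/def2-SVP, 33.1 kcal/mol at B3LYP-D3(BJ)/def2-TZVP, 42.4 kcal/mol at M06-2X/6-311+G(d,p), 43.3 kcal/mol at M06-2X/def2-TZVP and 42.3 kcal/mol at ωB97M-V/def2-TZVP. The blind forecast of 37.0 kcal/mol for the barrier in electronic energy above the minimum at the reactant end of the path at ωB97M-V/def2-TZVP//B3LYP-D3(BJ)/def2-SVP in the gas phase was 5.3 kcal/mol too low.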